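`C1CC(/[CH:2]=[CH:7]/[CH2:6][N:4]=[N+:5]=[N-:1])C1`

A: The cyclobutane ring sits on C2, and C2 is joined by a double bond to C7. Next to C7 stands the methylene carbon C6, which carries the azide through N4. The far end of the azide is N1. As drawn: `C1CC(/[CH:2]=[CH:7]/[CH2:6][N:4]=[N+:5]=[N-:1])C1>>C1CC([C@H:2]([N:1]=[N+:5]=[N-:4])[CH:7]=[CH2:6])C1`

B: Which bonds have to change?

A: N1-C2 forms and N4-C6 breaks. C6-C7 rises to a double bond, and C7-C2 drops to a single bond.

B: So the azide ends up on C2, beside the ring, and C6 becomes the methylene end of a vinyl group. N1 is now the nitrogen on carbon, and N4 is the far end. C2 also becomes a stereocentre in the drawn product.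

A: As drawn, from left to right, this step is a [3,3]-sigmatropic shift of an allylic azide (Winstein rearrangement).

B: How high is the climb to the saddle point? From which point is it counted, and how much does the number depend on the level?

A: Take the convention first. Barriers are counted from the reactant at its lowest located minimum; unless something else is named they are given in electronic energy, in the gas phase, at ωB97M-V/def2-TZVP//B3LYP-D3(BJ)/def2-SVP. The step then faces a barrier in electronic energy above the reactant at its lowest located minimum at ωB97M-V/def2-TZVP//B3LYP-D3(BJ)/def2-SVP in the gas phase that comes to 25.9 kcal/mol.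

B: The path has an end of its own, the minimum that connects directly to the saddle point. What does a count from there give?

A: That count gives a barrier in electronic energy above the minimum at the reactant end of the path at ωB97M-V/def2-TZVP//B3LYP-D3(BJ)/def2-SVP in the gas phase that comes to 25.9 kcal/mol.

B: Now keep the structures and change the method. What does each level give for the same saddle point?

A: On the geometries optimised at B3LYP-D3(BJ)/def2-SVP, the saddle point's and those of the minima on both sides, the barrier in electronic energy above the reactant at its lowest located minimum in the gas phase comes to 23.4 kcal/mol at B3LYP-D3(BJ)/def2-SVP, 21.6 kcal/mol at B3LYP-D3(BJ)/def2-TZVP, 26.5 kcal/mol at M06-2X/def2-TZVP, 29.8 kcal/mol at ωB97X-D/def2-SVP and 25.9 kcal/mol at ωB97M-V/def2-TZVP.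

B: And what is each shift against the level that produced the geometries?

A: Staying with that functional, in electronic energy in the gas phase, the change from B3LYP-D3(BJ)/def2-SVP to B3LYP-D3(BJ)/def2-TZVP//B3LYP-D3(BJ)/def2-SVP lowers the barrier, counted from the reactant at its lowest located minimum, by 1.8 kcal/mol. With another functional, in electronic energy in the gas phase, the change from B3LYP-D3(BJ)/def2-SVP to M06-2X/def2-TZVP//B3LYP-D3(BJ)/def2-SVP raises the barrier, counted from the reactant at its lowest located minimum, by 3.1 kcal/mol. With a third, in electronic energy in the gas phase, the change from B3LYP-D3(BJ)/def2-SVP to ωB97X-D/def2-SVP//B3LYP-D3(BJ)/def2-SVP raises the barrier, counted from the reactant at its lowest located minimum, by 6.4 kcal/mol.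

B: Where does the step lead?

A: The step has a reaction energy in electronic energy between the minima at the two ends of the path at ωB97M-V/def2-TZVP//B3LYP-D3(BJ)/def2-SVP in the gas phase that comes to -0.5 kcal/mol. The calculation also gives a reaction energy in electronic energy between the minima at the two ends of the path at B3LYP-D3(BJ)/def2-SVP in the gas phase that comes to 0.3 kcal/mol.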